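`CC(C)C[C:6](=O)[O:9]/[C:3](C)=[N:4]/C`

One bond has to be made and one broken: N4-C6 forms and O9-C6 breaks. The labels on the reaction mark both: `CC(C)C[C:6](=O)[O:9]/[C:3](C)=[N:4]/C>>CC(C)C[C:6](=O)[N:4](C)[C:3](C)=[O:9]`. The step drawn here, read from left to right, is a Mumm rearrangement. One molecule goes in and one comes out, with the same atoms on both sides, no formal charge anywhere and no ring in either structure. The reactant is an isoimide, an open chain built around O9, which links two carbons. On one side of O9 stands C3, which carries a methyl group and a double bond to N4. N4 carries a methyl group of its own and has no bond to any other carbon. On the other side of O9 stands C6, a carbonyl carbon, which carries its doubly bonded oxygen and an isobutyl group. That oxygen has no label: it stays on C6 through the step, and so does the isobutyl group. The whole acyl unit, C6 with these two attachments, changes partner: O9-C6 breaks and N4-C6 forms, in the same step, so C6 ends up on nitrogen where it stood on oxygen. The atoms N4 and O9 also change their bonds to C3: C3-N4 drops to a single bond and C3-O9 rises to a double bond. No carbon-carbon bond changes, and no hydrogen changes place. What is new in the product is an imide: N4 now bears three carbons, C3, C6 and its methyl group, and stands between two carbonyl groups, with O9 as the carbonyl oxygen on C3.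

Barriers from the reactant at its lowest located minimum, in electronic energy, in the gas phase, on geometries optimised at B3LYP-D3(BJ)/def2-SVP. At B3LYP-D3(BJ)/def2-SVP this step's barrier is 18.7 kcal/mol, at ωB97M-V/def2-TZVP 20.3 kcal/mol: a move by +1.6 kcal/mol. Of its class 52 steps are computed alike: for them that move has a median of +1.9 kcal/mol, and eight of ten lie between +0.8 kcal/mol and +2.8 kcal/mol: this step lies inside that span. What to allow for on a next step of this class computed alike: 1.1 kcal/mol around the barrier at B3LYP-D3(BJ)/def2-SVP with the class's median added, as in eight of ten or more of these steps. This step's own sum, 20.6 kcal/mol, misses its barrier at ωB97M-V/def2-TZVP by 0.3 kcal/mol: within the allowance; with nothing added the two barriers lie 1.6 kcal/mol apart; this step is itself among the 52 steps counted.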